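`C[C:1](/[CH:2]=[C:3](/C1CCC1)[CH:7]=[CH2:5])=[C:4]=O`

A methyl group sits on C1, the carbon of the ketene unit that is bonded to C2, and a cyclobutyl group sits on C3, in the middle of the chain: `C[C:1](/[CH:2]=[C:3](/C1CCC1)[CH:7]=[CH2:5])=[C:4]=O>>C[C:1]1=[CH:2][C:3](C2CCC2)=[CH:7][CH2:5][C:4]1=O`. As drawn, from left to right, this step is a six-electron ring closure of a dienylketene to a cyclohexa-2,4-dienone.

The open chain of the reactant runs from the ketene through C1, C2, C3 and C7 to C5. C4 is the central carbon of the ketene: it has a double bond to C1 and a double bond to oxygen, and it bears no hydrogen. C1 has the methyl group and C2 as its other neighbours. C2 and C7 each carry one hydrogen. C2 is double-bonded to C3, and C3 has the cyclobutyl group and C7 as its other neighbours. C7 is double-bonded to C5, a methylene end with two hydrogens. The two ends of the chain are C4 and C5, and these are the atoms that get joined: C4-C5 forms. Along the chain, C4-C1 drops to a single bond, C1-C2 rises to a double bond, C2-C3 drops to a single bond, C3-C7 rises to a double bond, and C7-C5 drops to a single bond. The carbon-oxygen double bond stands in both structures as drawn, no hydrogen changes its carbon, and the cyclobutyl ring stays as it is. The product has a new six-membered carbon ring of C4, C1, C2, C3, C7 and C5, in which C4 is a ring ketone carbon and C5 a ring methylene.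

Barriers from the reactant at its lowest located minimum, in electronic energy, in the gas phase, on geometries optimised at B3LYP-D3(BJ)/def2-SVP. This step's barrier is 10.4 kcal/mol at B3LYP/def2-SVP and 9.6 kcal/mol at B3LYP-D3(BJ)/def2-SVP: it moves by -0.8 kcal/mol. Eight of ten of the 83 steps of its class computed alike show a move between -3.6 kcal/mol and -1.0 kcal/mol, with a median of -1.9 kcal/mol: this step lies over the upper end of that span. A next step of this class computed alike: its barrier at B3LYP/def2-SVP plus the class's median, give or take 1.7 kcal/mol, is what to expect at B3LYP-D3(BJ)/def2-SVP: it held in eight of ten or more of these steps. On this step itself 10.4 kcal/mol with the median added gives 8.5 kcal/mol, 1.1 kcal/mol from the 9.6 kcal/mol at B3LYP-D3(BJ)/def2-SVP: within that allowance; the allowance is the longer of the span's two sides, so a step beyond the span's nearer end can still lie within the allowance; with nothing added the two barriers lie 0.8 kcal/mol apart; this step is one of the 83 steps counted.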